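Which bonds change in this step of a copper boryl alkene complex? `[Cu:4]<-1(<-[CH2:1]=[CH:3]1CCN/C(=N\[H])NCCCCN)(<-[P:5](C)(C)C)[B:2]1OC(C)(C(C)(O1)C)C>>[Cu:4](<-[P:5](C)(C)C)[C@H:3]([CH2:1][B:2]1OC(C(O1)(C)C)(C)C)CCN/C(NCCCCN)=N\[H]`. By the drawing, C1-B2 forms, and Cu4-B2 and Cu4-C1 break. What happens here is the shift of a boryl group from copper to the end carbon of a bound alkene. An arrow in the drawing shows a ligand atom that lends electrons to the metal, and neighbouring carbons with arrows are held side-on as one unit. Start at the metal: Cu4 carries the alkene through its carbons C1 and C3, and it carries the boron B2 as well. The ligands on Cu4 at the start include trimethylphosphine. B2 sits in a pinacol ester ring, and C3 bears a long chain with a guanidine group in its middle and an amine at its end. Both energies and geometries were taken from OrbMol v2 (a neural network potential); OrbMol v2 imitates ωB97M-V/def2-TZVPD, and a small network taught at this level on similar steps corrected geometries and energies alike. All three points were calculated as singlets. The drawing fixed the direction of addition, the calculation did not find it, and the direction that puts Cu4 on C1 is not covered here, and no other reactive group of the molecule was tested.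

The forecaster was given the drawing, the kind of step, the method and a note on the starting form, but no number. The forecaster read the copper-boron bond as high in energy and judged that the boron group, its empty p orbital partly filled by the ring oxygens, acted as a nucleophile towards C1 with little reorganisation needed. It expected the alkene to rotate into the plane holding copper and B2, after which B2 moved onto the unhindered end carbon C1 while copper slid onto C3. It reasoned that the small phosphine kept the climb low, even though the alkyl chain on C3 added a slight steric cost. It assumed that the basic nitrogen groups of the long chain stayed mainly spectators near the saddle point. The forecaster judged the step strongly downhill, with a strong carbon-boron bond and a copper-carbon bond replacing a weak copper-boron bond and the alkene pi bond, tempered by copper sitting on a secondary carbon. It expected an early to moderately early saddle point, with the copper-boron bond stretched only slightly.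

Now turn to what the calculation found. Barriers count from the first minimum, in gas-phase electronic energy. The step needs a climb of 11.4 kcal/mol to the saddle point. A single starting conformer underlies the barrier. Set the forecast beside that figure: the guess of 10.5 kcal/mol for the barrier lay 0.9 kcal/mol too low. What about the overall energy change? Counted from the start, the final form is 24.6 kcal/mol lower, which leaves a return barrier of 36.0 kcal/mol. On end minus start the forecaster offered -24.0 kcal/mol, which is 0.6 kcal/mol too high.

How far has the boron moved from copper when the step crests? In the starting form Cu4-B2 is 2.04 Å, at the top of the barrier 2.06 Å. The guess for Cu4-B2 at the saddle, 2.17 Å, was 0.11 Å too long. And what happens to the metal's hold on the end carbon? Cu4-C1 stands at 1.98 Å at the top of the barrier, against 2.04 Å in the starting form and 2.91 Å in the final form. Follow the old alkene unit next. C3-C1 is 1.38 Å in the starting form, 1.49 Å at the top of the barrier and 1.56 Å in the final form. Cu4-C3 is 2.14 Å in the starting form, 2.01 Å at the top of the barrier and 1.96 Å in the final form. The phosphine stays on the metal throughout: Cu4-P5 runs from 2.26 Å in the starting form to 2.17 Å at the top of the barrier and to 2.23 Å in the final form. Where does the new bond finish? C1-B2 is 1.56 Å in the final form, and no length is given for C1-B2 at the transition state, where the method is less sure.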